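`CC(=O)[N-:8][N+:4](C)=[CH2:6].C[C:3]#[C:1]C(F)(F)F`

Let us put the bonds on the board. C6-C3 forms and N8-C1 forms. Inside the partners, C6-N4 drops to a single bond, and C3-C1 drops to a double bond.

Now the molecules. One partner is `CC(=O)[N-:8][N+:4](C)=[CH2:6]`: a methylene end C6 joined to N4, which bears a methyl group and a formal positive charge, and next to it N8, which bears the formal negative charge and the acetyl group. The other partner is the alkyne `C[C:3]#[C:1]C(F)(F)F`, with a methyl group on C3 and the trifluoromethyl group on C1. The three atoms C6, N4 and N8 meet the two alkyne carbons, so a ring closes, and we draw the product as `CC(=O)[N:8]1[N:4](C)[CH2:6][C:3](C)=[C:1]1C(F)(F)F`. As drawn, that ring has five members, the trifluoromethyl carbon sits next to the acylated nitrogen, and both formal charges are gone.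

What do we want to know? How high is the saddle point above the complex of the two partners? How much energy does the ring closure release? And how far does each answer depend on the level that we pick for the energy?

We need a convention, and here it is: energies are given in electronic energy at B3LYP-D3(BJ)/def2-SVP in the gas phase, unless something else is named, and a barrier is counted from the complex of the two partners. The saddle point and the minima on both sides of it are optimised at that level, and every other level we name is a single point on those structures.

On its own ground, the calculation finds a 9.5 kcal/mol barrier in electronic energy above the complex of the two partners at B3LYP-D3(BJ)/def2-SVP in the gas phase. Between the two ends we have a reaction energy in electronic energy between the minima at the two ends of the path at B3LYP-D3(BJ)/def2-SVP in the gas phase that comes to -55.9 kcal/mol.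

We go through the other levels by name, and we begin with the closest relative. For the climb it returns a 12.1 kcal/mol barrier in electronic energy above the complex of the two partners at B3LYP/6-31G(d)//B3LYP-D3(BJ)/def2-SVP in the gas phase. As for the shift, set against B3LYP-D3(BJ)/def2-SVP, B3LYP/6-31G(d)//B3LYP-D3(BJ)/def2-SVP raises the barrier, counted from the complex of the two partners, by 2.6 kcal/mol, both in electronic energy in the gas phase.

Next on the board is the range-separated pair. With the geometry's own basis set we get an 11.2 kcal/mol barrier in electronic energy above the complex of the two partners at ωB97X-D/def2-SVP//B3LYP-D3(BJ)/def2-SVP in the gas phase, and set against B3LYP-D3(BJ)/def2-SVP, ωB97X-D/def2-SVP//B3LYP-D3(BJ)/def2-SVP raises the barrier, counted from the complex of the two partners, by 1.7 kcal/mol, both in electronic energy in the gas phase. The second member of the pair yields a 12.5 kcal/mol barrier in electronic energy above the complex of the two partners at ωB97X-D/6-311+G(d,p)//B3LYP-D3(BJ)/def2-SVP in the gas phase. Here set against B3LYP-D3(BJ)/def2-SVP, ωB97X-D/6-311+G(d,p)//B3LYP-D3(BJ)/def2-SVP raises the barrier, counted from the complex of the two partners, by 3.1 kcal/mol, both in electronic energy in the gas phase.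

The remaining pair comes now. Its Pople-basis member has a 12.2 kcal/mol barrier in electronic energy above the complex of the two partners at M06-2X/6-311+G(d,p)//B3LYP-D3(BJ)/def2-SVP in the gas phase, and set against B3LYP-D3(BJ)/def2-SVP, M06-2X/6-311+G(d,p)//B3LYP-D3(BJ)/def2-SVP raises the barrier, counted from the complex of the two partners, by 2.7 kcal/mol, both in electronic energy in the gas phase. For the ring closure it reports a reaction energy in electronic energy between the minima at the two ends of the path at M06-2X/6-311+G(d,p)//B3LYP-D3(BJ)/def2-SVP in the gas phase that comes to -55.2 kcal/mol. Its other member puts down a 13.3 kcal/mol barrier in electronic energy above the complex of the two partners at M06-2X/def2-TZVP//B3LYP-D3(BJ)/def2-SVP in the gas phase. For this last entry, set against B3LYP-D3(BJ)/def2-SVP, M06-2X/def2-TZVP//B3LYP-D3(BJ)/def2-SVP raises the barrier, counted from the complex of the two partners, by 3.8 kcal/mol, both in electronic energy in the gas phase.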